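What happens in the step `FC(F)[C:7]#[N+:6][S-:2].C[C:3]1=[CH:8]CCCC1=O>>C[C@@:3]12C(=O)CCC[C@@H:8]1[S:2][N:6]=[C:7]2C(F)F`, and how high is its barrier? Two bonds have to be made, C7-C3 and S2-C8, and at the start each joins atoms that stand in separate molecules. No bond breaks outright: C7-N6 drops to a double bond, and C3-C8 drops to a single bond. These four changes describe a cycloaddition of a three-atom chain across a two-atom unit.

The chain belongs to `FC(F)[C:7]#[N+:6][S-:2]` and runs S2, N6, C7. As drawn, S2 carries a formal negative charge, N6 carries a formal positive charge, and a triple bond joins N6 to C7, which also bears the difluoromethyl group. The two-atom unit is the double bond between C3 and C8 in `C[C:3]1=[CH:8]CCCC1=O`, a six-membered ring with a ketone. C3 bears the methyl group and is bonded to the carbonyl carbon, while C8 bears one hydrogen and is bonded to a methylene group of the ring. Each partner is neutral overall.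

The two ends of the chain meet the two ends of the alkene in one particular way: the carbon end C7 bonds to the methyl-bearing C3, and the sulfur end S2 bonds to C8. The product is `C[C@@:3]12C(=O)CCC[C@@H:8]1[S:2][N:6]=[C:7]2C(F)F`. It has a new five-membered ring, fused to the six-membered one along the bond between C3 and C8. Going round the new ring from C3, one meets C7, N6, S2 and C8. C3 now carries four carbon neighbours, C8 keeps its hydrogen, and the formal charges on N6 and S2 are gone. The ketone and the difluoromethyl group take no part in the bond changes. What remains to be answered is the height of the barrier.

Each number in a solvent rests on single points at the gas-phase geometries, in electronic energy at B3LYP-D3(BJ)/def2-SVP, and is set against the gas phase; the barrier is counted from the complex of the two partners; up to 0.5 kcal/mol counts as about the same. The calculation gives this cycloaddition a barrier of 11.8 kcal/mol in the gas phase. In acetonitrile the conductor-like model lowers the barrier by 0.6 kcal/mol and SMD leaves it unchanged to the tenth of a kcal/mol: the second counts as about the same as in the gas phase. In toluene the conductor-like model lowers the barrier by 0.3 kcal/mol and SMD raises it by 0.5 kcal/mol: both count as about the same as in the gas phase. Acetonitrile and toluene leave the barrier about where the other does, 0.3 kcal/mol apart, both in the conductor-like model. By charge is meant the IAO charge. As drawn, the labelled atoms are S2, N6 and C7 of the chain and C3 and C8 of the ring alkene; at them C7-C3 and S2-C8 form, C7-N6 drops to a double bond and C3-C8 drops to a single bond. At the transition state the labelled atoms bear 0.13 e more charge, signs aside, than at the reactant end of the path. Take 100 steps computed alike whose labelled atoms bear over 0.10 e more charge, signs aside, at the transition state: acetonitrile in the conductor-like model lowers the barrier in 64 of them, leaves it about the same in 21 and raises it in 15; this step is among the 64 with the lower barrier; in SMD acetonitrile leaves this step's barrier about the same.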